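Which carbon of the double bond in `C=CCC#N` ends up on which outer nitrogen of the azide `COC(=O)N=[N+]=[N-]`? Labels up front, for my own reference: `COC(=O)[N:5]=[N+:4]=[N-:6]` and `N#CC[CH:8]=[CH2:7]`. The azide is a chain of three nitrogens. N5 carries the ester group, N4 sits in the middle with the formal plus charge, and N6 is the bare terminal nitrogen with the formal minus charge. The alkene has C7 as its methylene end and C8 as the carbon that bears the arm ending in the cyano group.

Both outer nitrogens have to bond to carbon and both alkene carbons have to bond to nitrogen, so a ring closes. There are two ways to pair them. The substituted carbon at terminal nitrogen path pairs C8 with N6: `COC(=O)[N:5]=[N+:4]=[N-:6].N#CC[CH:8]=[CH2:7]>>COC(=O)[N:5]1[N:4]=[N:6][C@H:8](CC#N)[CH2:7]1`. Here N5-C7 and N6-C8 form, and the product `COC(=O)[N:5]1[CH2:7][C@@H:8](CC#N)[N:6]=[N:4]1` is a five-membered ring with C7 between N5 and C8. The substituted carbon at substituted nitrogen path pairs C8 with N5: `COC(=O)[N:5]=[N+:4]=[N-:6].N#CC[CH:8]=[CH2:7]>>COC(=O)[N:5]1[N:4]=[N:6][CH2:7][C@@H:8]1CC#N`. Here N5-C8 and N6-C7 form, and the product `COC(=O)[N:5]1[N:4]=[N:6][CH2:7][C@@H:8]1CC#N` is again a five-membered ring, this time with C8 bonded directly to the nitrogen that bears the ester group. In both drawings N5-N4 drops to a single bond and C7-C8 drops to a single bond. The pairing is what differs.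

Open points for each path: how long are the two new bonds at the transition state, how far has each come, and how high is the barrier from the shared starting pair? And does the choice of pairing show up in the energy of the ring products?

A note on the yardstick for bond change: bond orders are Wiberg bond orders in the IAO basis, at B3LYP-D3(BJ)/def2-SVP.

Start with the substituted carbon at terminal nitrogen path, where the reacting atoms form a ring of five atoms at the saddle point. The optimised structure has N5-C7 at 2.13 Å and N6-C8 at 2.17 Å at the transition state of the substituted carbon at terminal nitrogen path. In bond order, N5-C7 stands at 34% of its change in bond order, and N6-C8 stands at 35% of its change in bond order.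

Over to the substituted carbon at substituted nitrogen path, again with a ring of five reacting atoms at its saddle point. Its structure has N5-C8 at 2.16 Å and N6-C7 at 2.12 Å at the transition state of the substituted carbon at substituted nitrogen path. Here N5-C8 stands at 31% of its change in bond order, and N6-C7 stands at 38% of its change in bond order.

Now the heights. The level is ωB97M-V/def2-TZVP//B3LYP-D3(BJ)/def2-SVP in the gas phase and the energies are given in electronic energy, unless something else is named; a barrier is counted from the separated molecules. Both paths start from the same azide and the same alkene. Setting the two saddle points side by side, going from the substituted carbon at terminal nitrogen path to the substituted carbon at substituted nitrogen path lowers the barrier in electronic energy above the separated molecules at ωB97M-V/def2-TZVP//B3LYP-D3(BJ)/def2-SVP in the gas phase by 1.2 kcal/mol, from 20.3 kcal/mol to 19.1 kcal/mol. The substituted carbon at substituted nitrogen path is favoured over the substituted carbon at terminal nitrogen path, of the paths computed.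

Within each saddle point, which of the two forming bonds is the shorter? N5-C7 at the transition state of the substituted carbon at terminal nitrogen path, 2.13 Å, is shorter than N6-C8, 2.17 Å. On the other path, N6-C7 at the transition state of the substituted carbon at substituted nitrogen path, 2.12 Å, is shorter than N5-C8, 2.16 Å.

Where do the saddle points stand along their paths? The transition state is early in both paths.

How do the two ring products compare in reaction energy? The reaction energy in electronic energy between the separate, relaxed molecules of the two sides at ωB97M-V/def2-TZVP//B3LYP-D3(BJ)/def2-SVP in the gas phase on the substituted carbon at terminal nitrogen path, -31.0 kcal/mol, and that on the substituted carbon at substituted nitrogen path, -32.0 kcal/mol, are about the same.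

How far does the gap between the barriers hang on the method? The barrier in electronic energy above the separated molecules at B3LYP-D3(BJ)/def2-SVP in the gas phase on the substituted carbon at terminal nitrogen path, 13.0 kcal/mol, is higher than that on the substituted carbon at substituted nitrogen path, 11.7 kcal/mol.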